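`C[CH:3]([NH2:7])[CH:6](N)[CH:2]=O`

C3-N7, the bond that ties the amino nitrogen N7 to the methyl-bearing carbon C3, is one that breaks in the opening step. Notes to self on the drawing, `C[CH:3]([NH2:7])[CH:6](N)[CH:2]=[O:8]`, plain `CC(N)C(N)C=O`. It is a four-carbon chain: a methyl group, then C3 with the amino group N7, then C6 with an amino group of its own, then the aldehyde carbon C2, double-bonded to O8. N7 and C2 have no bond between them in this drawing; C3 and C6 stand between the two.

The whole list for this step: in step 1 N7-C2 forms and C6-C2 and C3-N7 break. The reacting atoms C2, C6, C3 and N7 form a ring of four atoms at the saddle point. What do these changes give? Where C6-C2 breaks, the formyl carbon comes off the chain. Where C3-N7 breaks, the amino group comes off as well. The new bond N7-C2 joins these two fragments into formamide, `[O:8]=[CH:2][NH2:7]`, plain `NC=O`. What remains of the carbon chain is `C/[CH:3]=[CH:6]/N`, plain `C/C=C/N`, with the methyl group on C3 and the remaining amino group on C6. In the drawings C6-C3 rises to a double bond. The hydrogens stay where they are drawn: N7 is an amino nitrogen with two hydrogens on both sides of the step, and C2 bears one hydrogen and its double bond to O8 on both sides.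

How far has each of these bonds come at the saddle point? A word on terms: by bond order is meant the Wiberg bond order in the IAO basis, by charge the IAO charge, at B3LYP-D3(BJ)/def2-SVP on the data set's geometries. The optimised structure has lengths of 1.55 Å for N7-C2 and 1.80 Å for C6-C2 and 2.02 Å for C3-N7 at the saddle point of step 1. In bond orders it shows N7-C2 with a bond order of 0.83, C6-C2 with a bond order of 0.59 and C3-N7 with a bond order of 0.42. Beside them stands C6-C3 with a bond order of 1.21.

How high does this saddle point lie? At B3LYP-D3/TZVP in the gas phase, all energies are electronic energies, without zero-point or thermal corrections; a barrier counts from the side before its step, each molecule optimised on its own. Bond orders and charges are ours, at B3LYP-D3(BJ)/def2-SVP on the RGD1 data set's geometries; the energies, at B3LYP-D3/TZVP, are the set's own; it tied each saddle point to its reaction by a trained classifier and reports no path followed from any of them at a DFT level. For the fragmentation the calculation finds a barrier of 54.6 kcal/mol for step 1. Next to it stands a reaction energy of -1.6 kcal/mol for step 1.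

Which of several like atoms carries a label into the next step is our convention, no finding; otherwise an atom keeps its label throughout.

Now the two fragments, `C/[CH:3]=[CH:6]/N` and `[NH2:7][CH:2]=[O:8]`, are the reactant side. In step 2 C6-C2 and C3-O8 form. The reacting atoms C6, C2, O8 and C3 form a ring of four atoms at the saddle point: the two alkene carbons and the two atoms of the carbonyl group. The product is `C[C@H:3]1[O:8][C@@H:2]([NH2:7])[C@@H:6]1N`, plain `C[C@H]1O[C@@H](N)[C@@H]1N`. It is a four-membered ring, three carbons and one oxygen. Reading round it: C3 with its methyl group, O8, C2 with the amino group N7, C6 with its own amino group, and back to C3. In the drawings C6-C3 drops to a single bond and C2-O8 drops to a single bond. N7 is bonded to C2 on both sides of this step. All three ring carbons are drawn as stereocentres, and the double bond of the alkene fragment is drawn with its methyl and amino groups on opposite sides.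

How close are the two new pairs at the saddle point? The computed geometry has lengths of 1.99 Å for C6-C2 and 1.98 Å for C3-O8 at the saddle point of step 2. The forming bonds show C6-C2 with a bond order of 0.44 and C3-O8 with a bond order of 0.37. Beside them stand C6-C3 with a bond order of 1.23 and C2-O8 with a bond order of 1.21.

The climb for the ring closure comes out as a barrier of 62.9 kcal/mol for step 2. For the other direction there is a reverse barrier of 49.4 kcal/mol for step 2. With these comes a reaction energy of 13.5 kcal/mol for step 2.

From the first structure to the last, by the labels: N7-C2 and C3-O8 are there at the end and were not at the start; C3-N7 was there at the start and is not at the end; C6-C2 breaks and forms again on the way.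

That is the last side, so now the profile as a whole. Each step is an entry of its own in the data set; we have joined them: one entry's product side is the next entry's reactant side, and its energies in the two entries agree within 0.05 kcal/mol. Whether a molecule would take this road, the numbers do not say. Is there some other road from the aldehyde to the ring that never splits the molecule in two? On the common scale the profile has the products of step 1 lying 1.6 kcal/mol below the starting molecule. At the fragment pair: from the products of step 1 it is 56.3 kcal/mol back over step 1's saddle point and 62.9 kcal/mol on over step 2's: the way back is the lower one. On the ring-closing saddle point: the saddle point of step 2 lies 61.3 kcal/mol above the starting molecule: the products of step 1 lie 1.6 kcal/mol below the starting molecule, and step 2's barrier of 62.9 kcal/mol comes on top of that. On the two barriers: the largest barrier, 62.9 kcal/mol, is step 2's, and no rise to a later saddle point is larger: judged by electronic energy, step 2 is the slowest step of this chain. On the last side: this chain ends 11.9 kcal/mol above the starting molecule. And the top of the profile: the highest point of this chain is the saddle point of step 2, 61.3 kcal/mol above the starting molecule.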